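Question: for the step `Fc1c(F)c(F)c([C:5]#[CH:8])c(F)c1F.Cl[B:2](Cl)[Cl:6]>>Fc1c(F)c(F)c(/[C:5](=[CH:8]/[B:2](Cl)Cl)[Cl:6])c(F)c1F`, which bonds change, how far has each come at the transition state, and how high is the barrier?

Answer: in the drawn reactants, C5 carries a benzene ring with five fluorine atoms, C8 carries one hydrogen, and a triple bond joins C5 and C8. B2 carries three chlorine atoms, Cl6 among them. Partner A is `[CH:8]#[C:5]c1c(F)c(F)c(F)c(F)c1F`, which bears C5 and C8, and partner B is `Cl[B:2](Cl)[Cl:6]`, which bears B2 and Cl6. The step drawn here, read from left to right, is a haloboration of an alkyne, boron and the halogen adding to one side over four centres.

In the product, C8 holds the boron atom and C5 holds Cl6. So C8-B2 forms, C5-Cl6 forms and B2-Cl6 breaks, while C8-C5 is drawn as a triple bond on the left and a double bond on the right. Three questions are open. How far has each of these bonds come at the saddle point? Which partner gives electrons? What does it cost to bend each partner into shape?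

The charges are IAO charges and the bond orders are of Wiberg's kind, in the IAO basis, at B3LYP-D3(BJ)/def2-SVP. The optimised structure has lengths of 1.63 Å for C8-B2 and 2.41 Å for C5-Cl6 and 2.00 Å for B2-Cl6 at the transition state. The bond that breaks starts from B2-Cl6 at 1.75 Å at the reactant end of the path, and the new bonds end at C8-B2 at 1.54 Å at the product end of the path and C5-Cl6 at 1.74 Å.

How far has each bond come? C8-B2 has made 75% of its change in bond order at the transition state, while C5-Cl6 has made 28% of its change in bond order. B2-Cl6 has made 40% of its change in bond order. At the transition state, C8-B2 is further along than C5-Cl6. Where between reactant and product does this structure lie? On average the three forming and breaking bonds stand at 48% of their change in bond order at the transition state, and the transition state is central.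

What motion carries the structure across the saddle point? The optimised structure has a single imaginary frequency of 258i cm-1. Of the stretching of the three forming and breaking bonds in the imaginary mode, C5-Cl6 makes up 80%.

Energies are given in free energy (harmonic, 1 atm) at ωB97M-V/def2-TZVP//B3LYP-D3(BJ)/def2-SVP in the gas phase and a barrier is counted from the separated molecules, unless something else is named.

Now the electrons. The gap from the HOMO of partner B to the LUMO of partner A at B3LYP-D3(BJ)/def2-SVP, 6.7 eV, is larger than the gap from the HOMO of partner A to the LUMO of partner B at B3LYP-D3(BJ)/def2-SVP, 5.7 eV. In the calculation, partner A has given up 0.35 e of charge at the transition state. Which atoms at the new carbon-chlorine bond carry a shift of charge? The path starts with C5 with a charge of -0.03 e at the reactant end of the path, and the saddle point has C5 with a charge of 0.17 e at the transition state. For the chlorine atom, the path starts with Cl6 with a charge of -0.04 e at the reactant end of the path, and the saddle point has Cl6 with a charge of -0.17 e at the transition state.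

What does the bending cost, in electronic energy? The electronic distortion energy of partner B at B3LYP-D3(BJ)/def2-SVP in the gas phase, 33.8 kcal/mol, is larger than that of partner A, 22.1 kcal/mol. Against this cost stands an electronic interaction energy of -45.5 kcal/mol between the two distorted partners at the transition state at B3LYP-D3(BJ)/def2-SVP in the gas phase.

How high is the climb, then? The calculation arrives at a barrier that comes to 27.1 kcal/mol in free energy (harmonic, 1 atm) above the separated molecules at ωB97M-V/def2-TZVP//B3LYP-D3(BJ)/def2-SVP in the gas phase. Where does the step end? It closes with a reaction energy that comes to -2.9 kcal/mol in free energy (harmonic, 1 atm) between the separate, relaxed molecules of the two sides at ωB97M-V/def2-TZVP//B3LYP-D3(BJ)/def2-SVP in the gas phase.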